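Reading outward from the reacting atoms, the drawing is this: `C[C:8]#[N+:1][N-:9][C:2](c1ccc(F)cc1)=[CH2:4]>>C[C:8]1=[N:1][N:9]=[C:2](c2ccc(F)cc2)[CH2:4]1`. A methyl group sits on C8, a para-fluorophenyl group sits on C2, and C4 is a methylene end with two hydrogens. N1 and N9 carry no groups. The reactant is an open-chain molecule whose reacting atoms run in the order C8, N1, N9, C2, C4. C8 is triply bonded to N1, which bears a formal positive charge. N9 bears a formal negative charge and is singly bonded to N1 and to C2, while C2 is doubly bonded to C4. In the reaction the two ends of this chain meet: the new bond C8-C4 forms, and no bond breaks outright. The drawn bonds along the chain shift with it: C8-N1 goes from triple to double, N9-C2 rises to a double bond, and C2-C4 drops to a single bond. The product is a neutral five-membered ring, in which C4 is now a ring methylene joined to both C8 and C2. The numbers of 36 reactions of our own computing, each, as drawn, a 1,5-electrocyclisation of an N-vinyl nitrile imine, stand together on a card (a summary in numbers, counted over reactions of one class) of this reaction's class; these reactions all start from an N-vinyl nitrile imine with methyl on the nitrile carbon and a group on the vinyl carbon that bears nitrogen. At ωB97M-V/def2-TZVP//B3LYP-D3(BJ)/def2-SVP in the gas phase, all energies are electronic; a barrier counts from the minimum at the reactant end of the path. Half of the card's barriers lie under 14.4 kcal/mol, half over it; the middle eight tenths reach from 12.4 kcal/mol to 15.4 kcal/mol. Estimating each member by the median of all the others gives a mean absolute error of 0.9 kcal/mol, and 86% of the members come out within two kcal/mol. Left out in its turn, this reaction is given 14.4 kcal/mol. This reaction's own calculation finds a barrier of 13.8 kcal/mol. The range of eight in ten of the card's barriers has this one inside it. By 0.6 kcal/mol the estimate is too high: a miss smaller than the card's mean error, 0.9 kcal/mol. At the saddle point, eight of ten of the card's reactions show C8-C4 at 2.40 Å to 2.48 Å; estimate 2.41 Å, calculation 2.42 Å.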